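Question: what does "the barrier" of this ring opening mean, given that one and the same saddle point can be quoted as several correct numbers?

The reaction as drawn is `O=[C:9]1[CH:3]=[C:4](c2ccccc2)[C@H:5]1Cl>>O=[C:9]=[CH:3]/[C:4](c1ccccc1)=[CH:5]/Cl`. C9 is the carbonyl carbon, bonded within the ring to C3 and to C5. C5 stands next to it and bears the chlorine atom and one hydrogen. C4 bears the phenyl group. C3 bears one hydrogen and is joined to C4 by the double bond of the ring. The ring as drawn has four carbon atoms.

As drawn, from left to right, this step is an electrocyclic ring opening of a cyclobutenone to a vinylketene.

Reading the two structures side by side, C9-C5 breaks, C9-C3 rises to a double bond, C4-C5 rises to a double bond, and C3-C4 drops to a single bond. The ring is gone in the drawn product, and an open chain runs from the carbonyl oxygen through C9, C3 and C4 to C5 with its chlorine.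

Three questions are open. How high does the saddle point of this change lie? From which minimum is that height counted? What becomes of the number on the same geometries at other levels, and in a continuum medium?

For all the energies that come next, energies are given in electronic energy at ωB97M-V/def2-TZVP//B3LYP-D3(BJ)/def2-SVP in the gas phase, unless something else is named, and a barrier is counted from the reactant at its lowest located minimum. The ring opening then has a 26.3 kcal/mol barrier in electronic energy above the reactant at its lowest located minimum at ωB97M-V/def2-TZVP//B3LYP-D3(BJ)/def2-SVP in the gas phase.

The path through the saddle point has a minimum at its reactant end, and that minimum is a starting point of its own. Counted from there, the calculation has a 26.3 kcal/mol barrier in electronic energy above the minimum at the reactant end of the path at ωB97M-V/def2-TZVP//B3LYP-D3(BJ)/def2-SVP in the gas phase.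

The same structures now go to other levels. On the geometries optimised at B3LYP-D3(BJ)/def2-SVP, the saddle point's and those of the minima on both sides, the barrier in electronic energy above the reactant at its lowest located minimum in the gas phase comes to 23.4 kcal/mol at B3LYP-D3(BJ)/def2-SVP, 26.0 kcal/mol at PBE0-D3(BJ)/def2-SVP, 24.7 kcal/mol at PBE0-D3(BJ)/def2-TZVP, 27.5 kcal/mol at ωB97X-D/6-311+G(d,p) and 26.3 kcal/mol at ωB97M-V/def2-TZVP.

Each shift is taken against the level of the geometry. Taking the levels in turn, in electronic energy in the gas phase, the change from B3LYP-D3(BJ)/def2-SVP to PBE0-D3(BJ)/def2-SVP//B3LYP-D3(BJ)/def2-SVP raises the barrier, counted from the reactant at its lowest located minimum, by 2.5 kcal/mol. Next in turn, in electronic energy in the gas phase, the change from B3LYP-D3(BJ)/def2-SVP to PBE0-D3(BJ)/def2-TZVP//B3LYP-D3(BJ)/def2-SVP raises the barrier, counted from the reactant at its lowest located minimum, by 1.2 kcal/mol. Third, in electronic energy in the gas phase, the change from B3LYP-D3(BJ)/def2-SVP to ωB97X-D/6-311+G(d,p)//B3LYP-D3(BJ)/def2-SVP raises the barrier, counted from the reactant at its lowest located minimum, by 4.1 kcal/mol.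

The medium comes in at the end of the list, with two continuum models for each of two solvents. For the first solvent, going from the gas phase to a conductor-like polarizable continuum model of acetonitrile at B3LYP-D3(BJ)/def2-SVP, in electronic energy, raises the barrier, counted from the reactant at its lowest located minimum, by 2.2 kcal/mol, and going from the gas phase to the SMD (solvation model based on density) continuum model of acetonitrile at B3LYP-D3(BJ)/def2-SVP, in electronic energy, raises the barrier, counted from the reactant at its lowest located minimum, by 2.7 kcal/mol. For the second solvent, going from the gas phase to a conductor-like polarizable continuum model of toluene at B3LYP-D3(BJ)/def2-SVP, in electronic energy, raises the barrier, counted from the reactant at its lowest located minimum, by 1.2 kcal/mol, and going from the gas phase to the SMD (solvation model based on density) continuum model of toluene at B3LYP-D3(BJ)/def2-SVP, in electronic energy, raises the barrier, counted from the reactant at its lowest located minimum, by 1.7 kcal/mol.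

Where does the step lead? It ends in the open chain of `O=C=C/C(=C/Cl)c1ccccc1`. The step has a reaction energy in electronic energy between the minima at the two ends of the path at B3LYP-D3(BJ)/def2-SVP in the gas phase that comes to 3.2 kcal/mol. It has a reaction energy in electronic energy between the minima at the two ends of the path at ωB97M-V/def2-TZVP//B3LYP-D3(BJ)/def2-SVP in the gas phase that comes to 4.1 kcal/mol.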